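Read as drawn, the five-membered ring of `CC(=O)N[c:6]1o[cH:2][cH:7][cH:9]1` carries an acetamido group on C6, the carbon next to the ring oxygen, while C2, on the other side of that oxygen, bears only hydrogen. In `NC(=O)[CH:8]=[CH2:1]` the carboxamide group sits on C8, and C1 is a methylene end. The product `CC(=O)N[C@:6]12O[C@H:2]([CH:7]=[CH:9]1)[C@@H:8](C(N)=O)[CH2:1]2` shows what has to happen. C6-C1 forms and C2-C8 forms, and the ring oxygen becomes a bridge between C6 and C2. C9-C7 rises to a double bond, and C6-C9, C2-C7 and C1-C8 drop to single bonds. The substituted ring carbon is thus joined to the unsubstituted alkene carbon. The reacting atoms form a ring of six at the exo saddle point, with the acrylamide s-cis.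

The forecaster reasoned that the nitrogen substituent on C6 feeds electron density into the ring and should bring the barrier down against an unsubstituted ring. It reasoned that the carboxamide would make C1 the electrophilic end of the alkene, and that the best pairing would join C1 to C2. The forecaster judged the orientation at hand to be the poorer one, so the barrier should lie somewhat above that of the other regioisomer. For the reaction energy, the forecaster argued that the ring's special stabilisation would be given up, so that the energy released should be moderate.

A convention is needed at this point: energies are given in electronic energy at ωB97M-V/def2-TZVP//B3LYP-D3(BJ)/def2-SVP in the gas phase, unless something else is named, and a barrier is counted from the separated molecules. For this saddle point the calculation gives a barrier in electronic energy above the separated molecules at ωB97M-V/def2-TZVP//B3LYP-D3(BJ)/def2-SVP in the gas phase that comes to 19.5 kcal/mol. On the height of the climb, the blind forecast of 19.0 kcal/mol for the barrier in electronic energy above the separated molecules at ωB97M-V/def2-TZVP//B3LYP-D3(BJ)/def2-SVP in the gas phase was 0.5 kcal/mol too low, which counts as a hit. The product side enters as a -19.6 kcal/mol reaction energy in electronic energy between the separate, relaxed molecules of the two sides at ωB97M-V/def2-TZVP//B3LYP-D3(BJ)/def2-SVP in the gas phase. The blind forecast of -15.0 kcal/mol for the reaction energy in electronic energy between the separate, relaxed molecules of the two sides at ωB97M-V/def2-TZVP//B3LYP-D3(BJ)/def2-SVP in the gas phase was 4.6 kcal/mol too high.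

The first thing that can be varied is the starting point of the count. The two partners form a complex on the way to the saddle point, and from there one finds a barrier in electronic energy above the complex of the two partners at ωB97M-V/def2-TZVP//B3LYP-D3(BJ)/def2-SVP in the gas phase that comes to 22.5 kcal/mol. At the level of the geometry itself, counted from the complex of the two partners the barrier in electronic energy at B3LYP-D3(BJ)/def2-SVP in the gas phase is 6.4 kcal/mol higher than counted from the separated molecules. The depth of the complex is no sharp number here: in a double-zeta basis close partners borrow each other's basis functions, and that lowers both the complex and the transition state by a few kcal/mol against the separated molecules.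

The second is the level applied to the same geometries. Side by side, on the geometries optimised at B3LYP-D3(BJ)/def2-SVP, the saddle point's and those of the minima on both sides, the barrier in electronic energy above the separated molecules in the gas phase comes to 15.9 kcal/mol at B3LYP-D3(BJ)/def2-SVP, 17.9 kcal/mol at M06-2X/6-311+G(d,p), 20.1 kcal/mol at ωB97X-D/6-311+G(d,p), 17.4 kcal/mol at ωB97X-D/def2-SVP and 19.5 kcal/mol at ωB97M-V/def2-TZVP. Taken singly, set against B3LYP-D3(BJ)/def2-SVP, ωB97X-D/def2-SVP//B3LYP-D3(BJ)/def2-SVP raises the barrier, counted from the separated molecules, by 1.5 kcal/mol, both in electronic energy in the gas phase. In the same way, set against B3LYP-D3(BJ)/def2-SVP, M06-2X/6-311+G(d,p)//B3LYP-D3(BJ)/def2-SVP raises the barrier, counted from the separated molecules, by 2.0 kcal/mol, both in electronic energy in the gas phase. Finally, set against B3LYP-D3(BJ)/def2-SVP, ωB97X-D/6-311+G(d,p)//B3LYP-D3(BJ)/def2-SVP raises the barrier, counted from the separated molecules, by 4.2 kcal/mol, both in electronic energy in the gas phase.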